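`c1cc(C2CCC2)c[n:4]c1.C[C:7](=[O:9])[O:2][OH:8]`

Notes to self: start from the drawing. N4 is a ring nitrogen with no substituent, its neighbours are two ring carbons, and the cyclobutyl group stands on a ring carbon meta to N4. On the other partner, C7 carries the methyl group, a double bond to O9 and a single bond to O2. O2 is joined to O8, and O8 bears H8.

The whole reaction as drawn: `c1cc(C2CCC2)c[n:4]c1.C[C:7](=[O:9])[O:2][OH:8]>>c1cc(C2CCC2)c[n+:4]([O-:8])c1.C[C:7]([OH:9])=[O:2]`

The step drawn here, read from left to right, is an oxidation of a pyridine at nitrogen to its N-oxide by a peracid.

Reading the drawing, two bonds form, N4-O8 and H8-O9, and two break, O8-H8 and O8-O2. O2-C7 rises to a double bond and C7-O9 drops to a single bond.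

The forecaster pictured the lone pair of N4 attacking O8 along the axis of the weak O8-O2 bond, with H8 moving over to O9 in one cyclic motion. It reasoned that the cyclobutyl group would raise the nucleophilicity of N4 slightly and ease the barrier a little. It judged O8 a fair but not strongly electrophilic oxygen in an ordinary alkyl peracid. The forecaster reasoned that the gas phase would leave the charge separation unstabilised, and that the proton relay would keep it from becoming extreme.

For the overall energy, the forecaster reasoned that a weak oxygen-oxygen bond would give way to a strong oxygen-hydrogen bond and a dative nitrogen-oxygen bond, with only the peroxide oxygen-hydrogen bond lost. It expected the acid to be far more stable than the peracid and the N-oxide to be a stable species, and it concluded that the step would be strongly exothermic.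

Here the level is ωB97M-V/def2-TZVP//B3LYP-D3(BJ)/def2-SVP in the gas phase, energies are told in electronic energy and a barrier is measured from the separated molecules, save where something else is named.

Going up to the saddle point, the calculation gives a barrier that comes to 22.0 kcal/mol in electronic energy above the separated molecules at ωB97M-V/def2-TZVP//B3LYP-D3(BJ)/def2-SVP in the gas phase. The blind forecast of 17.0 kcal/mol for the barrier in electronic energy above the separated molecules at ωB97M-V/def2-TZVP//B3LYP-D3(BJ)/def2-SVP in the gas phase turned out 5.0 kcal/mol too low.

Now swap the level and leave the geometries alone. Keeping the structures of the saddle point and of the minima on both sides as B3LYP-D3(BJ)/def2-SVP gave them, the barrier in electronic energy above the separated molecules in the gas phase is 11.5 kcal/mol at B3LYP-D3(BJ)/def2-SVP, 23.5 kcal/mol at M06-2X/6-311+G(d,p), 25.8 kcal/mol at M06-2X/def2-TZVP, 16.8 kcal/mol at PBE0-D3(BJ)/def2-TZVP and 22.0 kcal/mol at ωB97M-V/def2-TZVP.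

Each of these can be set against the geometry's own level. From B3LYP-D3(BJ)/def2-SVP to M06-2X/6-311+G(d,p)//B3LYP-D3(BJ)/def2-SVP the barrier, counted from the separated molecules, rises by 12.0 kcal/mol; both barriers are in electronic energy in the gas phase. Next along the row, from B3LYP-D3(BJ)/def2-SVP to M06-2X/def2-TZVP//B3LYP-D3(BJ)/def2-SVP the barrier, counted from the separated molecules, rises by 14.3 kcal/mol; both barriers are in electronic energy in the gas phase. For the third comparison, from B3LYP-D3(BJ)/def2-SVP to PBE0-D3(BJ)/def2-TZVP//B3LYP-D3(BJ)/def2-SVP the barrier, counted from the separated molecules, rises by 5.3 kcal/mol; both barriers are in electronic energy in the gas phase.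

Now where the step leads. The path ends with a reaction energy of -28.7 kcal/mol in electronic energy between the minima at the two ends of the path at ωB97M-V/def2-TZVP//B3LYP-D3(BJ)/def2-SVP in the gas phase. The same path carries a reaction energy of -31.7 kcal/mol in electronic energy between the minima at the two ends of the path at B3LYP-D3(BJ)/def2-SVP in the gas phase. Next comes a reaction energy of -22.1 kcal/mol in electronic energy between the separate, relaxed molecules of the two sides at ωB97M-V/def2-TZVP//B3LYP-D3(BJ)/def2-SVP in the gas phase. The blind forecast of -45.0 kcal/mol for the reaction energy in electronic energy between the separate, relaxed molecules of the two sides at ωB97M-V/def2-TZVP//B3LYP-D3(BJ)/def2-SVP in the gas phase turned out 22.9 kcal/mol too low.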